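Which bonds does the step `C1CC1[N+:2](=[CH2:3])[O-:5].FC(F)(F)[C:9]#[N:6]>>FC(F)(F)[C:9]1=[N:6][CH2:3][N:2](C2CC2)[O:5]1` make and lose, what stands at its reacting atoms, and where does the step stand in its class? As drawn, from left to right, this step is a 1,3-dipolar cycloaddition of a nitrone to a nitrile.

Two bonds have to be made, C3-N6 and O5-C9, and both are new on the product side. What is lost is bond multiplicity, between atoms that stay joined: C3-N2 drops to a single bond, and N6-C9, a triple bond on the left, is a double bond on the right. The left side holds two molecules. In the nitrone, N2 carries the formal positive charge, a double bond to the methylene end C3, a single bond to O5, which carries the formal negative charge, and a cyclopropyl ring as its third substituent. In the nitrile, the terminal atom N6 is triple-bonded to C9, and C9 carries a trifluoromethyl group. The right side is one neutral molecule with a five-membered ring that runs O5, N2, C3, N6, C9 and back to O5. In this ring, C3 is a methylene carbon between N2 and N6, and O5 has single bonds to N2 and C9.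

Electronic energies in the gas phase are used throughout; each reaction energy is taken between the separate, relaxed molecules of the two sides; one set of geometries, optimised at B3LYP-D3(BJ)/def2-SVP, serves both levels. From B3LYP-D3(BJ)/def2-SVP to B3LYP-D3(BJ)/def2-TZVP this step's reaction energy goes from -32.7 kcal/mol to -27.3 kcal/mol: a shift of +5.4 kcal/mol. Within the class, over 67 counted steps, the median shift is +7.3 kcal/mol and eight of ten fall between +6.0 kcal/mol and +8.2 kcal/mol; among those counted, this step lies under that span. With a further step of this class in hand, the reaction energy at B3LYP-D3(BJ)/def2-TZVP is estimated as the one at B3LYP-D3(BJ)/def2-SVP plus 7.3 kcal/mol, with a margin of 1.3 kcal/mol, that span's farthest reach from its median; the margin is on the shift between the two levels alone, not on how accurate either level is. For this step the rule yields -32.7 kcal/mol plus 7.3 kcal/mol, that is -25.4 kcal/mol; the value computed at B3LYP-D3(BJ)/def2-TZVP is -27.3 kcal/mol; 1.9 kcal/mol apart, outside the margin.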